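On `[CH2:1]=[CH:8]C` the double bond joins C8, which carries a methyl group, to C1, a methylene end. In `[H]/N=C\[NH:7][OH:2]` N7 and O2 are neighbours, held by a single bond. N7 bears H7, O2 bears H2, and N7 is also joined to a carbon that has a double bond to a second nitrogen.

Which bonds must change? The drawn reaction, `C[CH:8]=[CH2:1].[H]/N=C\[NH:7][OH:2]>>[H]/N=C\[N:7]=[O:2].C[CH2:8][CH3:1]`, moves both hydrogens across to the carbons. C8-H7 and C1-H2 form, while H7-N7 and H2-O2 break. C8-C1 drops to a single bond and N7-O2 rises to a double bond. In the calculation, the reacting atoms at the saddle point form a ring of six atoms.

How high does that saddle point stand, and by how much does the answer differ from level to level? The saddle point and the minima on both sides were optimised at B3LYP-D3(BJ)/def2-SVP. The level is B3LYP-D3(BJ)/def2-SVP in the gas phase and the energies are given in electronic energy, unless something else is named; a barrier is counted from the separated molecules. For the step itself the calculation arrives at a barrier in electronic energy above the separated molecules at B3LYP-D3(BJ)/def2-SVP in the gas phase that comes to 29.1 kcal/mol. For the two sides it has an 8.0 kcal/mol reaction energy in electronic energy between the separate, relaxed molecules of the two sides at B3LYP-D3(BJ)/def2-SVP in the gas phase.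

What does B3LYP/def2-SVP give on the optimised structures? This single point returns a barrier in electronic energy above the separated molecules at B3LYP/def2-SVP//B3LYP-D3(BJ)/def2-SVP in the gas phase that comes to 34.7 kcal/mol. Between the two sides stands an 8.0 kcal/mol reaction energy in electronic energy between the separate, relaxed molecules of the two sides at B3LYP/def2-SVP//B3LYP-D3(BJ)/def2-SVP in the gas phase. The geometry's own level carries a dispersion term in its name. At B3LYP-D3(BJ)/def2-SVP, in electronic energy, the D3(BJ) dispersion term lowers the barrier, counted from the separated molecules, by 5.5 kcal/mol.

Two levels remain, each again a single point on the optimised structures. What does M06-2X/def2-TZVP give? Its computed result for the step is a barrier in electronic energy above the separated molecules at M06-2X/def2-TZVP//B3LYP-D3(BJ)/def2-SVP in the gas phase that comes to 44.1 kcal/mol. For the two sides there is an 11.6 kcal/mol reaction energy in electronic energy between the separate, relaxed molecules of the two sides at M06-2X/def2-TZVP//B3LYP-D3(BJ)/def2-SVP in the gas phase. Set against B3LYP-D3(BJ)/def2-SVP, M06-2X/def2-TZVP//B3LYP-D3(BJ)/def2-SVP raises the barrier, counted from the separated molecules, by 15.0 kcal/mol, both in electronic energy in the gas phase.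

And the last level, ωB97M-V/def2-TZVP? Here the step comes out as a barrier in electronic energy above the separated molecules at ωB97M-V/def2-TZVP//B3LYP-D3(BJ)/def2-SVP in the gas phase that comes to 43.2 kcal/mol. The two sides are separated by a 9.3 kcal/mol reaction energy in electronic energy between the separate, relaxed molecules of the two sides at ωB97M-V/def2-TZVP//B3LYP-D3(BJ)/def2-SVP in the gas phase. Set against B3LYP-D3(BJ)/def2-SVP, ωB97M-V/def2-TZVP//B3LYP-D3(BJ)/def2-SVP raises the barrier, counted from the separated molecules, by 14.0 kcal/mol, both in electronic energy in the gas phase.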